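The drawing to read the groups from is `CO[C:4]1=[C:9](C)[C@H:8]2[C:1](C(F)(F)F)=[CH:11][C@@H:5]1[C:2](=O)[O:3]2>>O=[C:2]=[O:3].CO[c:4]1[cH:5][cH:11][c:1](C(F)(F)F)[cH:8][c:9]1C`. As drawn, from left to right, this step is a retro-Diels-Alder loss of carbon dioxide from the bicyclic adduct of a 2-pyrone and an alkyne. The starting material is a bicycle with two bridgehead carbons, C5 and C8, each carrying one hydrogen, joined by three two-atom bridges. One bridge is the double bond C4-C9: C4 stands on C5 and bears a methoxy group, while C9 stands on C8 and bears a methyl group. The second bridge is the double bond C11-C1: C1 stands on C8 and bears the trifluoromethyl group, while C11 stands on C5 and bears a hydrogen. The third bridge is the lactone unit, with the carbonyl carbon C2 on C5 and the ring oxygen O3 on C8. Each reacting bridgehead therefore has one carbon-carbon double bond next to it on either side, plus one link to the lactone. C5-C2 breaks and C8-O3 breaks, and the lactone bridge departs as carbon dioxide, in which O3-C2 rises to a double bond. The six carbons of the other two bridges and the bridgeheads make a new benzene ring. In it, C5 and C8 bear a hydrogen and ring carbons alone. C5-C11, C5-C4, C1-C8 and C8-C9 gain double-bond character, and the double bonds C4-C9 and C11-C1 become bonds of that ring. Gas phase, electronic energies, barriers from the reactant at its lowest located minimum; the geometries come from B3LYP-D3(BJ)/def2-SVP. 12.1 kcal/mol at B3LYP/def2-SVP, 11.7 kcal/mol at B3LYP-D3(BJ)/def2-SVP: this step's barrier moves by -0.4 kcal/mol between the two. Eight of ten of the 357 steps of its class computed alike show a move between -0.7 kcal/mol and -0.1 kcal/mol, with a median of -0.4 kcal/mol: this step lies inside that span. The barrier at B3LYP-D3(BJ)/def2-SVP of a next step computed alike is estimated by its barrier at B3LYP/def2-SVP with the class's median added, give or take 0.3 kcal/mol: eight of ten or more of the counted steps lay inside. Taken as it is, this step's barrier at B3LYP/def2-SVP misses the one at B3LYP-D3(BJ)/def2-SVP by 0.4 kcal/mol; adding the median gives 11.7 kcal/mol and leaves 0.0 kcal/mol: within the allowance. The 357 steps counted include this step.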